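What does the drawing itself show? In `Fc1ccc([N:5]=[N+:6]=[N-:9])cc1.C[C:7]#[C:8]c1ccco1>>C[c:7]1[n:9][n:6][n:5](-c2ccc(F)cc2)[c:8]1-c1ccco1`, a 4-fluorophenyl ring sits on N5 of the azide, a furyl ring sits on C8 of the alkyne and a methyl group sits on C7. Two bonds must form: N5-C8 and N9-C7. The product `C[c:7]1[n:9][n:6][n:5](-c2ccc(F)cc2)[c:8]1-c1ccco1` holds a five-membered triazole ring. The other reaction keeps the alkyne `CC#Cc1ccco1` and changes one group: the azide `N#CC[N:5]=[N+:6]=[N-:9]` has a cyanomethyl group on N5 in place of the ring. The changed group stands on an atom that gains a bond.

What should this swap do to the barrier? The forecaster reasoned that the barrier would depend on how well the azide accepts electron density and on what bending the azide costs. It reasoned that the cyanomethyl group would pull electron density from N5 through the bonds and would leave the azide with no conjugation to lose. The forecaster expected the 4-fluorophenyl group to withdraw only mildly and expected its ring to give up part of its conjugation on bending. The forecaster concluded that the cyanomethyl member would have the lower barrier, and it guessed a definite gap between the two.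

The level is ωB97M-V/def2-TZVP//B3LYP-D3(BJ)/def2-SVP in the gas phase, the energies are given in electronic energy and a barrier is counted from the separated molecules, unless something else is named. The blind forecast that the cyanomethyl member would have the lower barrier holds: the barrier in electronic energy above the separated molecules at ωB97M-V/def2-TZVP//B3LYP-D3(BJ)/def2-SVP in the gas phase for the cyanomethyl member, 18.4 kcal/mol, is lower than that for the 4-fluorophenyl member, 19.8 kcal/mol. On the size of the gap, the blind forecast of 2.0 kcal/mol for the gap by which the cyanomethyl member would lie below the other, both barriers taken in electronic energy above the separated molecules at ωB97M-V/def2-TZVP//B3LYP-D3(BJ)/def2-SVP in the gas phase, came out 0.6 kcal/mol too large, which counts as a hit. In the calculation, the barrier in electronic energy above the separated molecules at ωB97M-V/def2-TZVP//B3LYP-D3(BJ)/def2-SVP in the gas phase of the 4-fluorophenyl member lies 1.4 kcal/mol above that of the cyanomethyl member.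

What do the two transition states look like? The bond orders are of Wiberg's kind, in the IAO basis, at B3LYP-D3(BJ)/def2-SVP. The changed group sits on N5, and the bond to ask about is N5-C8. How far has it come, and how far has N9-C7? The two members are about the same in the mean share of their change in bond order that the two forming bonds have made, the share of its change in bond order that N5-C8 has made and the share of its change in bond order that N9-C7 has made, all at the transition state. Within the cyanomethyl member, at the transition state of the cyanomethyl member, N9-C7 and N5-C8 are about equally far along.

Where on the path do these saddle points stand? The transition state is early in both members. How evenly do the two forming bonds change? The synchronicity at the transition state of the 4-fluorophenyl member, 0.81, is smaller than that at the transition state of the cyanomethyl member, 0.92.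

Where does each step end? The reaction energy in electronic energy between the separate, relaxed molecules of the two sides at ωB97M-V/def2-TZVP//B3LYP-D3(BJ)/def2-SVP in the gas phase for the cyanomethyl member, -73.9 kcal/mol, is lower than that for the 4-fluorophenyl member, -70.2 kcal/mol.

Finally, how far does the effect hang on the method? The barrier in electronic energy above the separated molecules at B3LYP-D3(BJ)/def2-SVP in the gas phase for the 4-fluorophenyl member, 13.8 kcal/mol, is higher than that for the cyanomethyl member, 12.1 kcal/mol.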